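`O=[N+]([O-])c1ccc([C:1]#[N+:8][CH-:3][C:9](C(F)(F)F)=[CH2:4])cc1`

A: Begin with the groups. C1 carries a nitrophenyl ring and sits in a triple bond to N8. N8 bears a formal positive charge, and its other neighbour, C3, bears a formal negative charge and one hydrogen. C3 is joined to C9, which carries the trifluoromethyl group, and C9 is doubly bonded to C4, a methylene end. The reaction as drawn is `O=[N+]([O-])c1ccc([C:1]#[N+:8][CH-:3][C:9](C(F)(F)F)=[CH2:4])cc1>>O=[N+]([O-])c1ccc([C:1]2=[N:8][CH:3]=[C:9](C(F)(F)F)[CH2:4]2)cc1`.

B: So the two ends of the chain are C1 and C4. What has to change between them?

A: One bond forms, C1-C4. The drawn product has a five-membered ring. C1-N8 goes from triple to double as drawn. C3-C9 rises to a double bond, and C9-C4 drops to a single bond.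

A: As drawn, from left to right, this step is a 1,5-electrocyclisation of a C-vinyl nitrile ylide.

B: Then the open questions are these. How long is the new bond at the transition state? How far has it come, and how far have the three bonds of the chain moved? Where between the two ends of the path does the saddle point lie?

A: The bond orders are of Wiberg's kind, in the IAO basis and the charges are IAO charges, at B3LYP-D3(BJ)/def2-SVP. The optimised structure shows C1-C4 at 2.46 Å at the transition state, against C1-C4 at 1.51 Å at the product end of the path. For the new bond the calculation has C1-C4 with a bond order of 0.31 at the transition state, and C1-C4 stands at 25% of its change in bond order. In the chain the transition state has C3-C9 with a bond order of 1.30, C1-N8 with a bond order of 1.89 and C9-C4 with a bond order of 1.55. The saddle point is early, and the path has a single stage.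

B: What happens to the charges on the two atoms that are joining?

A: At the aryl end stands C1 with a charge of 0.07 e at the reactant end of the path, next to C1 with a charge of 0.06 e at the transition state. At the methylene end stands C4 with a charge of -0.29 e at the reactant end of the path, next to C4 with a charge of -0.32 e at the transition state.

B: How high is the climb to that structure?

A: What follows is free energy (harmonic, 1 M) at ωB97M-V/def2-TZVP on geometries from B3LYP-D3(BJ)/def2-SVP in the gas phase, with each barrier counted from the reactant at its lowest located minimum, wherever nothing else is named. The climb comes out as a barrier of 9.5 kcal/mol at ωB97M-V/def2-TZVP//B3LYP-D3(BJ)/def2-SVP in the gas phase, in free energy (harmonic, 1 M), above the reactant at its lowest located minimum.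

B: Does a continuum medium move it?

A: Going from the gas phase to the SMD (solvation model based on density) continuum model of acetonitrile at B3LYP-D3(BJ)/def2-SVP, in electronic energy, moves the barrier, counted from the reactant at its lowest located minimum, by 0.1 kcal/mol: the two values count as about the same.

B: And where does the step end, once the ring has closed?

A: The step ends with a reaction energy of -50.6 kcal/mol at ωB97M-V/def2-TZVP//B3LYP-D3(BJ)/def2-SVP in the gas phase, in free energy (harmonic, 1 M), between the reactant and the product, each at its lowest located minimum.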